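Student: When somebody quotes "the barrier" of this step, which number do they mean?

Tutor: Begin with the bonds, whose labels stand in the reaction as drawn, `CCC[C:2]#[N+:8][S-:5].FC(F)(F)[N:4]=[CH2:6]>>CCC[C:2]1=[N:8][S:5][N:4](C(F)(F)F)[CH2:6]1`. C2-C6 and S5-N4 form. No bond breaks as drawn. C6-N4 drops to a single bond, and C2-N8, drawn triple on the left, is drawn double on the right. The product carries a five-membered ring. The step drawn here, read from left to right, is a 1,3-dipolar cycloaddition of a nitrile sulfide to an imine. This way round is one of two ways in which these two partners could add; calculation alone does not settle which way such partners take in an experiment.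

One saddle point lies between these two ends, and it can be quoted as several correct numbers, so each needs its name. How high is it in the plainest count? What happens to that number when the kind of energy changes? What happens when the level changes, with the geometries held fixed? And what does a solvent continuum do?

We need one convention to start from. The level is ωB97M-V/def2-TZVP//B3LYP-D3(BJ)/def2-SVP in the gas phase, the energies are given in electronic energy and a barrier is counted from the separated molecules, unless something else is named. On that footing, the calculation finds a barrier that comes to 11.1 kcal/mol above the separated molecules, in electronic energy at ωB97M-V/def2-TZVP//B3LYP-D3(BJ)/def2-SVP in the gas phase.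

Now walk through the kinds of energy, one at a time. With zero-point energy included, the saddle point has a barrier that comes to 12.0 kcal/mol above the separated molecules, in electronic energy with zero-point energy at ωB97M-V/def2-TZVP//B3LYP-D3(BJ)/def2-SVP in the gas phase. Enthalpy comes next, with a barrier that comes to 11.4 kcal/mol above the separated molecules, in enthalpy at ωB97M-V/def2-TZVP//B3LYP-D3(BJ)/def2-SVP in the gas phase. Free energy brings a barrier that comes to 24.9 kcal/mol above the separated molecules, in free energy (harmonic, 1 atm) at ωB97M-V/def2-TZVP//B3LYP-D3(BJ)/def2-SVP in the gas phase.

The next entry needs a word of explanation. The treatment of low modes after Grimme gives each vibration an entropy between that of a harmonic oscillator and that of a free rotor, nearer the rotor the softer the vibration, while zero-point energy and enthalpy stay harmonic. That treatment yields a barrier that comes to 25.8 kcal/mol above the separated molecules, in free energy (low modes after Grimme, 1 atm) at ωB97M-V/def2-TZVP//B3LYP-D3(BJ)/def2-SVP in the gas phase. A change of standard state leads to a barrier that comes to 23.1 kcal/mol above the separated molecules, in free energy (harmonic, 1 M) at ωB97M-V/def2-TZVP//B3LYP-D3(BJ)/def2-SVP in the gas phase. Its partner with the soft vibrations treated this way is a barrier that comes to 23.9 kcal/mol above the separated molecules, in free energy (low modes after Grimme, 1 M) at ωB97M-V/def2-TZVP//B3LYP-D3(BJ)/def2-SVP in the gas phase.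

Next, keep the structures and change the method. With the saddle point and the minima on both sides kept as optimised at B3LYP-D3(BJ)/def2-SVP, the barrier in electronic energy above the separated molecules in the gas phase comes to 4.8 kcal/mol at B3LYP-D3(BJ)/def2-SVP, 14.2 kcal/mol at B3LYP/6-31G(d), 6.1 kcal/mol at B3LYP-D3(BJ)/6-31G(d), 4.2 kcal/mol at PBE0-D3(BJ)/def2-SVP and 11.1 kcal/mol at ωB97M-V/def2-TZVP. Counted against the geometry's own level, in electronic energy in the gas phase, the change from B3LYP-D3(BJ)/def2-SVP to B3LYP/6-31G(d)//B3LYP-D3(BJ)/def2-SVP raises the barrier, counted from the separated molecules, by 9.4 kcal/mol. Then, in electronic energy in the gas phase, the change from B3LYP-D3(BJ)/def2-SVP to B3LYP-D3(BJ)/6-31G(d)//B3LYP-D3(BJ)/def2-SVP raises the barrier, counted from the separated molecules, by 1.3 kcal/mol. Finally, in electronic energy in the gas phase, the change from B3LYP-D3(BJ)/def2-SVP to PBE0-D3(BJ)/def2-SVP//B3LYP-D3(BJ)/def2-SVP moves the barrier, counted from the separated molecules, by 0.6 kcal/mol: the two values count as about the same.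

Last come the continuum models. Going from the gas phase to a conductor-like polarizable continuum model of acetonitrile at B3LYP-D3(BJ)/def2-SVP, in electronic energy, raises the barrier, counted from the separated molecules, by 3.1 kcal/mol. Alongside that, going from the gas phase to the SMD (solvation model based on density) continuum model of acetonitrile at B3LYP-D3(BJ)/def2-SVP, in electronic energy, raises the barrier, counted from the separated molecules, by 2.7 kcal/mol. Turning to the other medium, going from the gas phase to a conductor-like polarizable continuum model of toluene at B3LYP-D3(BJ)/def2-SVP, in electronic energy, raises the barrier, counted from the separated molecules, by 1.6 kcal/mol. Its second model is the final entry: going from the gas phase to the SMD (solvation model based on density) continuum model of toluene at B3LYP-D3(BJ)/def2-SVP, in electronic energy, raises the barrier, counted from the separated molecules, by 2.1 kcal/mol.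

Where does the step lead? The step shows a reaction energy that comes to -23.0 kcal/mol between the minima at the two ends of the path, in electronic energy at B3LYP-D3(BJ)/def2-SVP in the gas phase. The path has a reaction energy that comes to -32.6 kcal/mol between the minima at the two ends of the path, in electronic energy at ωB97M-V/def2-TZVP//B3LYP-D3(BJ)/def2-SVP in the gas phase.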